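How high is the barrier when nitrous oxide adds to this alkene, and how much does the figure depend on the kind of calculation?

Start with the groups on the reacting atoms in `[N-:9]=[N+:6]=[O:7].CC(=O)N(C)[C:1](C)=[CH2:5]>>CC(=O)N(C)[C@@:1]1(C)[O:7][N:6]=[N:9][CH2:5]1`. As drawn, from left to right, this step is a 1,3-dipolar cycloaddition of nitrous oxide to an alkene. In the alkene, C1 carries a methyl group and an amide nitrogen, which itself bears a methyl and an acetyl group, while C5 is a bare methylene end. Nitrous oxide is a chain of three atoms with no substituents, running from N9, with its formal negative charge, through N6, with its formal positive charge, to O7. Two bonds form: O7-C1 joins the oxygen end to the substituted carbon, and N9-C5 joins the terminal nitrogen to the methylene end. C1-C5 drops to a single bond, and so does O7-N6. What is new in the product is a five-membered ring with no formal charges, in which C1 bears O7 and the amide nitrogen beside its methyl group, and C5 bears N9 and its two hydrogens.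

Both barriers are electronic energies in the gas phase, counted from the separated molecules, on geometries from B3LYP-D3(BJ)/def2-SVP. This step's barrier reads 23.9 kcal/mol at B3LYP-D3(BJ)/def2-SVP and 30.0 kcal/mol at ωB97M-V/def2-TZVP, a move by +6.1 kcal/mol. Computed alike, 284 steps of its class show a median move of +5.4 kcal/mol; eight of ten are found in the span from +4.5 kcal/mol to +6.1 kcal/mol: this step lies at the upper edge of that span. For a next step computed alike expect the barrier at ωB97M-V/def2-TZVP within 0.9 kcal/mol of its barrier at B3LYP-D3(BJ)/def2-SVP plus the class's median: the sum lay that near in eight of ten or more of the steps counted. Left as they are, this step's two barriers are 6.1 kcal/mol apart; the sum comes to 29.3 kcal/mol with the median, 0.7 kcal/mol away: within the allowance. The 284 steps counted include this step.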